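`C[S:6]CCCC#N.FC(F)(F)[C:9](=[O:2])[O:1][OH:4]`

Notes to self: start from the drawing. S6 carries a methyl group and a chain of three methylene carbons that ends in a cyano group. In the other molecule, C9 bears a trifluoromethyl group and is double-bonded to O2 and single-bonded to O1. O1 is joined to O4, and O4 carries H4. The whole step as drawn: `C[S:6]CCCC#N.FC(F)(F)[C:9](=[O:2])[O:1][OH:4]>>C[S@:6](CCCC#N)=[O:4].FC(F)(F)[C:9]([OH:2])=[O:1]`.

The step drawn here, read from left to right, is an oxidation of a sulfide or thiophene at sulfur by a peracid. The barrier is computed for the neutral sulfide and the neutral peracid in the gas phase, so it gives no rate, and this step alone does not show how a sulfide compares with its sulfoxide.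

Bookkeeping from the drawing: S6-O4 forms and H4-O2 forms. O4-O1 breaks and O4-H4 breaks. On the acid carbon, C9-O2 drops to a single bond and O1-C9 rises to a double bond. So O2 ends as the hydroxyl oxygen of the acid and O1 as its carbonyl oxygen.

The forecaster pictured S6 attacking O4 along the axis of the weak oxygen-oxygen bond in one motion. The forecaster reasoned that the trifluoromethyl group should make O4 more electrophilic and help O4-O1 break. The forecaster judged the cyano group too remote to do more than slightly weaken the nucleophilicity of sulfur. The forecaster thought that a soft, polarizable sulfur should react easily. The forecaster argued that trading the weak oxygen-oxygen single bond for a strong, polar sulfur-oxygen bond should make the step strongly downhill.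

To put heights on this, unless something else is named, barriers are counted from the separated molecules and given in electronic energy, in the gas phase, at ωB97M-V/def2-TZVP//B3LYP-D3(BJ)/def2-SVP. The calculation arrives at a barrier of 7.9 kcal/mol at ωB97M-V/def2-TZVP//B3LYP-D3(BJ)/def2-SVP in the gas phase, in electronic energy, above the separated molecules. On the height of that climb, the blind forecast of 10.0 kcal/mol for the barrier in electronic energy above the separated molecules at ωB97M-V/def2-TZVP//B3LYP-D3(BJ)/def2-SVP in the gas phase proved 2.1 kcal/mol too high.

Everything below starts from that bare electronic figure. Zero-point energy is the vibrational energy that a molecule keeps even at absolute zero. Counting it leaves a barrier of 7.8 kcal/mol at ωB97M-V/def2-TZVP//B3LYP-D3(BJ)/def2-SVP in the gas phase, in electronic energy with zero-point energy, above the separated molecules. Enthalpy comes next, with a barrier of 8.0 kcal/mol at ωB97M-V/def2-TZVP//B3LYP-D3(BJ)/def2-SVP in the gas phase, in enthalpy, above the separated molecules. The harmonic free energy comes to a barrier of 18.0 kcal/mol at ωB97M-V/def2-TZVP//B3LYP-D3(BJ)/def2-SVP in the gas phase, in free energy (harmonic, 1 atm), above the separated molecules. Treating the low modes after Grimme gives a barrier of 20.3 kcal/mol at ωB97M-V/def2-TZVP//B3LYP-D3(BJ)/def2-SVP in the gas phase, in free energy (low modes after Grimme, 1 atm), above the separated molecules. The standard state is the final thing to vary, and the harmonic treatment now yields a barrier of 16.1 kcal/mol at ωB97M-V/def2-TZVP//B3LYP-D3(BJ)/def2-SVP in the gas phase, in free energy (harmonic, 1 M), above the separated molecules. With the Grimme low modes, the same change leaves a barrier of 18.4 kcal/mol at ωB97M-V/def2-TZVP//B3LYP-D3(BJ)/def2-SVP in the gas phase, in free energy (low modes after Grimme, 1 M), above the separated molecules.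

Now where the step leads. The path ends with a -58.8 kcal/mol reaction energy at ωB97M-V/def2-TZVP//B3LYP-D3(BJ)/def2-SVP in the gas phase, in electronic energy, between the minima at the two ends of the path. The geometry level gives a -50.2 kcal/mol reaction energy at B3LYP-D3(BJ)/def2-SVP in the gas phase, in electronic energy, between the minima at the two ends of the path. Separating the molecules gives a -47.7 kcal/mol reaction energy at ωB97M-V/def2-TZVP//B3LYP-D3(BJ)/def2-SVP in the gas phase, in electronic energy, between the separate, relaxed molecules of the two sides. The blind forecast of -58.0 kcal/mol for the reaction energy in electronic energy between the separate, relaxed molecules of the two sides at ωB97M-V/def2-TZVP//B3LYP-D3(BJ)/def2-SVP in the gas phase proved 10.3 kcal/mol too low.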